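The bonds to be made and broken come straight off the drawing, `O=[S:8]1(=O)[CH2:6][CH:3]=[CH:1][C@@H:5]1C1CC1>>O=[S:8]=O.C1CC1/[CH:5]=[CH:1]\[CH:3]=[CH2:6]`: C6-S8 and C5-S8 break, C6-C3 and C1-C5 rise to double bonds, and C3-C1 drops to a single bond. No two atoms that start apart end up joined, because every carbon-carbon change happens along a bond that is already there.

Look at the starting material, `O=[S:8]1(=O)[CH2:6][CH:3]=[CH:1][C@@H:5]1C1CC1`. It is a ring of five atoms: the sulfur S8 with its two oxygens, the methylene carbon C6, the alkene carbons C3 and C1, and C5, which bears the cyclopropyl group and one hydrogen. The ring's only double bond sits between C3 and C1, on the side away from sulfur.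

Now take sulfur out of the ring. Both ring bonds to S8 break in the same step, the two oxygens stay on sulfur, and that unit leaves as `O=S=O`, sulfur dioxide. What remains is an open chain of four carbons in the order C6, C3, C1, C5, which is the diene `[CH2:6]=[CH:3]/[CH:1]=[CH:5]\C1CC1`. C6 ends as a terminal methylene, and C3-C1 is now the single bond joining two double bonds.

The cyclopropyl group stays on C5, and its three-membered ring is intact on both sides of the arrow. C5 is a stereocentre in the ring; in the diene it is a plain alkene carbon. The diene is drawn cis at C1-C5, with the cyclopropyl group and the vinyl group on the same side. One molecule goes in and two come out. To a synthetic chemist the ring reads as a diene with sulfur dioxide parked on it.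

So what does it cost to take that sulfur dioxide off?

Each number in a solvent rests on single points at the gas-phase geometries, in electronic energy at B3LYP-D3(BJ)/def2-SVP, and is set against the gas phase; the barrier is counted from the minimum at the reactant end of the path; up to 0.5 kcal/mol counts as about the same. The calculation gives a barrier of 21.5 kcal/mol in the gas phase for this step. With the conductor-like model, acetonitrile raises the barrier by 0.7 kcal/mol; toluene raises it by 0.4 kcal/mol: the second counts as about the same as in the gas phase. With SMD, acetonitrile raises the barrier by 0.5 kcal/mol; toluene raises it by 0.2 kcal/mol: both count as about the same as in the gas phase. Which of the two continuum models is used, the conductor-like one or SMD, moves the barrier by no more than 0.5 kcal/mol for either solvent. The charges are IAO charges. The labelled atoms are the sulfur S8 and the ring carbons C1, C3, C5 and C6; at them C6-S8 and C5-S8 break, C6-C3 and C1-C5 rise to double bonds, and C3-C1 drops to a single bond. The labelled atoms bear 0.62 e less charge, whatever its sign, at the transition state than at the reactant end of the path. Of every 100 steps computed alike whose labelled atoms bear over 0.10 e less charge, signs aside, at the transition state, acetonitrile in the conductor-like model lowers the barrier in 31, leaves it about the same in 37 and raises it in 32: this step is one of the 32 with the higher barrier; in SMD acetonitrile leaves this step's barrier about the same. This step's gas-phase barrier is better taken from ωB97M-V/def2-TZVP, which on the same geometries gives 36.0 kcal/mol.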